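Notes to self, for later. The forecaster could see the structures, the bonds that change, the level and the medium; it could see no number of the calculation.

The reaction as drawn: `c1cc(ccc1-c1ccc(cc1Cl)NC(=O)C1CCCC=1[C:1]([O-:3])=O)Br.Fc1ccc([CH2:6][Br:9])cc1>>Fc1ccc([CH2:6][O:3][C:1](C2=C(C(=O)Nc3cc(c(cc3)-c3ccc(Br)cc3)Cl)CCC2)=O)cc1.[Br-:9]`.

Reading the left side: the substrate has a five-membered ring with one ring double bond. One carbon of that double bond carries the carboxylate group, with C1 as the carboxylate carbon and O3 as its charged oxygen. The other carbon of the double bond carries the amide. The amide nitrogen bears a chlorinated ring, and that ring carries a bromophenyl group. The fluorobenzyl bromide has C6 as its methylene carbon, bonded to Br9 and to the fluorinated ring. In the product O3 is bonded to C6 in an ester group, and Br9 stands alone as bromide. O3-C6 forms and C6-Br9 breaks.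

The drawing shows a displacement of halide from an alkyl halide by a carboxylate.

The forecaster pictured a tight ion-dipole pair on the reactant side. A barrier counted from it should be clearly positive. The forecaster reasoned that the carboxylate would be a weak, delocalised nucleophile. It thought the neighbouring amide would stabilise it further. That stabilisation should be partly lost as charge shifts from oxygen toward bromide, and the barrier should rise a little. On the other side of the ledger, the benzylic carbon should be a favourable centre, and bromide should be a good leaving group. The forecaster inferred one free energy figure from these factors. The forecaster expected a somewhat loose transition state, with the carbon-bromine bond stretched and the forming carbon-oxygen bond long.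

A neural network potential named OrbMol v2 supplied both energies and geometries. Numbers mean gas-phase free energy (low modes after Grimme, 1 atm and 298 K), measured from the complex of the two partners, where nothing else is named.

So how high is it? The calculation arrives at a barrier of 20.7 kcal/mol. The blind guess of 14.0 kcal/mol for the barrier turned out 6.7 kcal/mol too low. The path was traced from one initial conformer.

Now the geometry and the bonds. Wiberg bond orders and charges were taken from GFN2-xTB.

Take C6-Br9 now: the saddle point carries a C6-Br9 bond order of 0.47 at the saddle. In lengths, the optimised structures have C6-Br9 at 1.98 Å at the path's start and C6-Br9 measuring 2.54 Å in the transition state. The forecast of 2.35 Å for C6-Br9 turned out 0.19 Å too short.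

Over to the bonds at O3, where the computation yields an O3-C6 bond order of 0.32 and a C1-O3 bond order of 1.33. The computed structures give O3-C6 measuring 1.44 Å at the product end of the path and O3-C6 measuring 2.01 Å in the transition structure. The guess of 2.05 Å for O3-C6 turned out 0.04 Å too long. The potential stands in for ωB97M-V with def2-TZVPD.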